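Can you take me through this step atom by atom, and then through what its numbers say?

Gladly. Start with the groups on the reacting atoms, as they stand in the drawing: `C[C:1]#[N+:4][CH-:5]/[C:2](C1CC1)=[N:9]/C>>C[c:1]1[n:4][cH:5][c:2](C2CC2)[n:9]1C`. As drawn, from left to right, this step is a ring closure of a C-imidoyl nitrile ylide to an imidazole.

On the left side, a methyl group sits on C1 and a second methyl group sits on N9. C2, bonded to N9, carries a cyclopropyl group, and C5 carries one hydrogen. The chain is open: C1 is triply bonded to N4, N4 is bonded to C5, C5 is bonded to C2, and C2 is doubly bonded to N9. The formal charges are drawn as a plus on N4 and a minus on C5.

The right side is a five-membered ring with no formal charges. Its members are C1, N4, C5, C2 and N9. New on this side is C1-N9, the one bond that forms, and it closes the ring. No pair of labelled atoms comes apart; the other changes are changes of drawn bond order. In a Kekulé drawing of the ring, C1-N4 goes from a triple to a double bond, C5-C2 rises to a double bond, and C2-N9 drops to a single bond. N9 is now bonded to C1, C2 and its methyl group.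

The geometries come from B3LYP-D3(BJ)/def2-SVP and stay the same at both levels; the comparison is of electronic energies in the gas phase; reaction energies are differences between the reactant and the product, each at its lowest located minimum. This step's reaction energy is -67.7 kcal/mol at M06-2X/def2-TZVP and -69.5 kcal/mol at ωB97M-V/def2-TZVP; the shift is -1.8 kcal/mol. In this class, with 43 steps counted, the same change of level shifts the reaction energy by -1.8 kcal/mol in the median, by -2.5 kcal/mol to -1.3 kcal/mol in eight of ten; this step, one of those counted, lies inside that span. For a further step of this class, take 1.8 kcal/mol off its reaction energy at M06-2X/def2-TZVP to estimate the one at ωB97M-V/def2-TZVP, with a margin of 0.7 kcal/mol (how far that span reaches from its median); such a margin covers the move from one level to the other and says nothing of the error left at the second. Worked on this step, -67.7 kcal/mol less 1.8 kcal/mol makes -69.5 kcal/mol: the value at ωB97M-V/def2-TZVP, to the tenth.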